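Let us look first at what is drawn on the board: `FC(F)(F)c1ccc([N:7]=[N+:9]=[N-:5])cc1.COC(=O)C[C:8]#[CH:6]>>COC(=O)C[c:8]1[n:7](-c2ccc(C(F)(F)F)cc2)[n:9][n:5][cH:6]1`. N7 carries the aryl ring, and the trifluoromethyl group stands para to N7 on that ring. N9 sits between N7 and N5, and N5 is the terminal azide nitrogen with no substituent. On the alkyne, C6 is the terminal carbon and bears its hydrogen. C8 bears a methylene, and the ester group sits on that methylene, one carbon removed from C8. N7-C8 forms in this step, and N5-C6 forms in the same step. The aryl ring on N7 therefore ends up beside the methylene on C8. The new ring in the product has five atoms.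

The step drawn here, read from left to right, is a 1,3-dipolar cycloaddition of an azide to an alkyne.

The forecaster reasoned that the trifluoromethyl group would pull density out of the azide and ease the approach. It thought the ester group too distant from C8 to tune the alkyne orbitals. The forecaster expected a small penalty with the aryl ring next to the substituted carbon C8. The forecaster concluded that a mildly activated azide and a largely unactivated alkyne should give a barrier with a slight upward push from that penalty. It reasoned that the new ring and its two new sigma bonds should outweigh the alkyne pi bonding that is lost.

Now we want energies, and we fix our convention first: the level is ωB97M-V/def2-TZVP//B3LYP-D3(BJ)/def2-SVP in the gas phase, the energies are given in electronic energy and a barrier is counted from the separated molecules, unless something else is named. The saddle point then gives a 16.7 kcal/mol barrier at ωB97M-V/def2-TZVP//B3LYP-D3(BJ)/def2-SVP in the gas phase, in electronic energy, above the separated molecules. The blind forecast of 26.0 kcal/mol for the barrier in electronic energy above the separated molecules at ωB97M-V/def2-TZVP//B3LYP-D3(BJ)/def2-SVP in the gas phase turned out 9.3 kcal/mol too high.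

We can now walk through the kinds of energy for this same saddle point. The first entry on the board is a 17.7 kcal/mol barrier at ωB97M-V/def2-TZVP//B3LYP-D3(BJ)/def2-SVP in the gas phase, in electronic energy with zero-point energy, above the separated molecules. The enthalpy of activation is the heat content of the saddle point minus that of the separated reactants, with vibrational and thermal energy counted in. Our next entry is a 17.1 kcal/mol barrier at ωB97M-V/def2-TZVP//B3LYP-D3(BJ)/def2-SVP in the gas phase, in enthalpy, above the separated molecules. Moving on, the harmonic treatment gives a 32.3 kcal/mol barrier at ωB97M-V/def2-TZVP//B3LYP-D3(BJ)/def2-SVP in the gas phase, in free energy (harmonic, 1 atm), above the separated molecules. Treating the low modes differently, we write a 32.7 kcal/mol barrier at ωB97M-V/def2-TZVP//B3LYP-D3(BJ)/def2-SVP in the gas phase, in free energy (low modes after Grimme, 1 atm), above the separated molecules. The change of standard state brings us to a 30.4 kcal/mol barrier at ωB97M-V/def2-TZVP//B3LYP-D3(BJ)/def2-SVP in the gas phase, in free energy (harmonic, 1 M), above the separated molecules. Beside that entry we put a 30.8 kcal/mol barrier at ωB97M-V/def2-TZVP//B3LYP-D3(BJ)/def2-SVP in the gas phase, in free energy (low modes after Grimme, 1 M), above the separated molecules.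

Now the level of theory. Level after level on the same structures (the saddle point and the minima on both sides, from B3LYP-D3(BJ)/def2-SVP), the barrier in electronic energy above the separated molecules in the gas phase reads 9.3 kcal/mol at B3LYP-D3(BJ)/def2-SVP, 16.4 kcal/mol at M06-2X/6-311+G(d,p), 16.1 kcal/mol at ωB97X-D/6-311+G(d,p), 19.2 kcal/mol at ωB97X-D/def2-TZVP and 16.7 kcal/mol at ωB97M-V/def2-TZVP. Setting these against the level of the geometry, with B3LYP-D3(BJ)/def2-SVP as the reference, M06-2X/6-311+G(d,p)//B3LYP-D3(BJ)/def2-SVP gives a barrier, counted from the separated molecules, that is 7.1 kcal/mol higher, in electronic energy in the gas phase. Next on our list, with B3LYP-D3(BJ)/def2-SVP as the reference, ωB97X-D/6-311+G(d,p)//B3LYP-D3(BJ)/def2-SVP gives a barrier, counted from the separated molecules, that is 6.8 kcal/mol higher, in electronic energy in the gas phase. And for the third comparison, with B3LYP-D3(BJ)/def2-SVP as the reference, ωB97X-D/def2-TZVP//B3LYP-D3(BJ)/def2-SVP gives a barrier, counted from the separated molecules, that is 9.9 kcal/mol higher, in electronic energy in the gas phase.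

Last come the continuum models. At B3LYP-D3(BJ)/def2-SVP, in electronic energy, a conductor-like polarizable continuum model of toluene in place of the gas phase raises the barrier, counted from the separated molecules, by 1.6 kcal/mol. Alongside it, at B3LYP-D3(BJ)/def2-SVP, in electronic energy, the SMD (solvation model based on density) continuum model of toluene in place of the gas phase raises the barrier, counted from the separated molecules, by 1.1 kcal/mol. Turning to the second pair, at B3LYP-D3(BJ)/def2-SVP, in electronic energy, a conductor-like polarizable continuum model of acetonitrile in place of the gas phase raises the barrier, counted from the separated molecules, by 2.8 kcal/mol. To finish the pair, at B3LYP-D3(BJ)/def2-SVP, in electronic energy, the SMD (solvation model based on density) continuum model of acetonitrile in place of the gas phase raises the barrier, counted from the separated molecules, by 2.0 kcal/mol.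

Where does the step lead? The step shows a reaction energy of -72.5 kcal/mol at ωB97M-V/def2-TZVP//B3LYP-D3(BJ)/def2-SVP in the gas phase, in electronic energy, between the separate, relaxed molecules of the two sides. The blind forecast of -63.0 kcal/mol for the reaction energy in electronic energy between the separate, relaxed molecules of the two sides at ωB97M-V/def2-TZVP//B3LYP-D3(BJ)/def2-SVP in the gas phase turned out 9.5 kcal/mol too high. The path has a reaction energy of -64.4 kcal/mol at ωB97M-V/def2-TZVP//B3LYP-D3(BJ)/def2-SVP in the gas phase, in electronic energy, between the minima at the two ends of the path. We also note a reaction energy of -61.9 kcal/mol at B3LYP-D3(BJ)/def2-SVP in the gas phase, in electronic energy, between the minima at the two ends of the path.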